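`[CH2:2]=[N+:8]=[N-:6].C[C:7]([N+](=O)[O-])=[CH2:1]>>C[C:7]1([N+](=O)[O-])[CH2:2][N:8]=[N:6][CH2:1]1`

`[CH2:2]=[N+:8]=[N-:6].CO[C:7](C)=[CH2:1]>>CO[C:7]1(C)[CH2:2][N:8]=[N:6][CH2:1]1`

The two reactions drawn here belong to one class: read from left to right, each is a 1,3-dipolar cycloaddition of a diazo compound to an alkene.

Same in both: one partner is diazomethane, with C2 as its methylene carbon, N8 in the middle bearing the formal plus charge and N6 at the end bearing the formal minus charge. The alkene in each case has a terminal methylene, C1, double-bonded to C7, and C7 carries a methyl group. Two bonds form: C2-C7 and N6-C1. C2-N8 drops to a single bond, and C7-C1 drops to a single bond; no bond is drawn as breaking outright. One group differs: in the nitro member C7 carries a nitro group, attached through its nitrogen, and in the methoxy member it carries a methoxy group, attached through its oxygen. That group sits directly on C7, a reacting atom that takes on a new bond. Each product is a five-membered ring of C7, C2, N8, N6 and C1, with a nitrogen-nitrogen double bond between N8 and N6; C7 is now a ring carbon holding the methyl group and the varied group.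

No lower barrier is named where the two lie within 1.0 kcal/mol; no structure is optimised anew for the other kind of energy: geometries and harmonic frequencies are those of B3LYP-D3(BJ)/def2-SVP; every barrier below is computed at B3LYP-D3(BJ)/def2-SVP in the gas phase; both members' barriers are counted from the separated molecules; to get the zero-point-corrected energy, the harmonic vibrations' zero-point energy is added to the electronic energy.

For the nitro member the barrier in electronic energy is 9.6 kcal/mol, for the methoxy member it is 20.5 kcal/mol; the nitro member's is the lower by 10.9 kcal/mol.

In the zero-point-corrected energy the barrier is 11.7 kcal/mol for the nitro member and 22.0 kcal/mol for the methoxy member; the gap is 10.3 kcal/mol, and the lower barrier is the nitro member's.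

The change from electronic energy to the zero-point-corrected energy moves the nitro member's barrier by +2.1 kcal/mol and the methoxy member's by +1.5 kcal/mol; the gap between the two, counted as the methoxy member's barrier less the nitro member's, changes from +10.9 kcal/mol to +10.3 kcal/mol, by 0.6 kcal/mol.

Among 124 counted pairs that 143 reactions of the class form, the sizes of the moves have these medians: 1.9 kcal/mol for a barrier, 0.2 kcal/mol for a gap; for eight of ten gaps the move is 0.3 kcal/mol or less; 103 of the pairs have a gap that is called in electronic energy: in the zero-point-corrected energy the order is kept in 103 of these, turned round in none and too close to call in none; this pair is one of those counted.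

Turning to a further pair of the class, carry the gap over from electronic energy to the zero-point-corrected energy unchanged and allow 0.3 kcal/mol, which covers eight cases of ten; a single barrier is another matter: its median move, 1.9 kcal/mol, is at least twice the gap's, 0.2 kcal/mol; none of these numbers says how accurate the harmonic treatment is.

With 0.6 kcal/mol, the move of this pair's gap lies beyond the allowance of 0.3 kcal/mol; the order of the two holds, with the nitro member the lower in electronic energy as in the zero-point-corrected energy.

How often such an estimate holds was counted on some computed cases of the class; for further cases it may hold less often.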